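`COC(OC)[C:7]#[N+:2][S-:8].C[C:9]#[C:6]C(F)(F)F`

On the left, C7 of `COC([C:7]#[N+:2][S-:8])OC` bears a dimethoxymethyl group: a single carbon that holds one hydrogen and two methoxy groups. C7 is triply bonded to N2, which carries a formal positive charge, and N2 is singly bonded to S8, which carries a formal negative charge and has no further substituent. In `C[C:9]#[C:6]C(F)(F)F` a triple bond joins C9 and C6; C9 bears a methyl group, C6 bears a trifluoromethyl group, and neither of these two carbons carries hydrogen. The labelled step is `COC(OC)[C:7]#[N+:2][S-:8].C[C:9]#[C:6]C(F)(F)F>>COC(OC)[c:7]1[n:2][s:8][c:9](C)[c:6]1C(F)(F)F`. The step drawn here, read from left to right, is a 1,3-dipolar cycloaddition of a nitrile sulfide to an alkyne.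

C7, N2 and S8 make up a chain of three atoms, and its two ends, C7 and S8, are the atoms that take up new partners. The alkyne offers C6 and C9. Its two ends carry different groups, so the drawing fixes a direction of addition: the carbon bearing the trifluoromethyl group is joined to C7, and the carbon bearing the methyl group is joined to S8. Two bonds form: C7-C6 and S8-C9. N2 gains no new partner and stays between C7 and S8. In `COC(OC)[c:7]1[n:2][s:8][c:9](C)[c:6]1C(F)(F)F` a five-membered ring of C7, N2, S8, C9 and C6 is new, and the formal charges on N2 and S8 are gone. In one Kekulé drawing of this ring, the former triple bonds C7-N2 and C6-C9 are double bonds. C7 now bears the dimethoxymethyl group, C6 the trifluoromethyl group and C9 the methyl group, each as a substituent on the ring.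

In this class two molecules meet at the saddle point; level, geometries and harmonic frequencies: B3LYP-D3(BJ)/def2-SVP, gas phase; both barriers count from the separated molecules. The energy that vibrations keep at absolute zero, the zero-point energy, differs between starting point and saddle point: that difference is added. 2.3 kcal/mol in electronic energy, 3.2 kcal/mol with zero-point energy: a correction of +0.9 kcal/mol. 337 reactions of the class are counted: their median correction is +0.5 kcal/mol, and four of five run from +0.3 kcal/mol to +0.8 kcal/mol. Adding 0.5 kcal/mol to the electronic barrier of each of these reactions gave the one with zero-point energy to within 0.3 kcal/mol in at least four cases in five: the margin to keep. For this reaction the sum is 2.8 kcal/mol, the computed barrier 3.2 kcal/mol: a gap of 0.4 kcal/mol, outside the margin.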